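What is the barrier of this step, when one saddle point seems to come with so many different numbers?

Start from the drawing: `CC(C)/[CH:1]=[S+:9]/[O-:3].CC(C)O[CH:7]=[CH2:2]>>CC(C)O[C@H:7]1[C@@H:1](C(C)C)[S:9][O:3][CH2:2]1`. C1 carries an isopropyl group and a double bond to S9, and S9 bears O3. S9 has a formal positive charge and O3 a formal negative one. On the other partner, C7 carries the isopropoxy group and C2 is the methylene end of the alkene.

As drawn, from left to right, this step is a 1,3-dipolar cycloaddition of a sulfine (a thiocarbonyl oxide) to an alkene.

C1-C7 forms and O3-C2 forms, and these two new bonds close a five-membered ring of C1, C7, C2, O3 and S9 in the product. C1-S9 drops to a single bond, and C7-C2 drops to a single bond.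

What might one make of this from the structures alone? The forecaster reasoned that the isopropoxy group would make C2 the nucleophilic end of the alkene. It reasoned that the isopropyl group would make C1 less electrophilic. The forecaster expected a poor electronic match because C2 should bond to the negatively charged O3. It concluded that the transition state would gain little from charge stabilization. For the overall energy, the forecaster reasoned that two new bonds replacing two pi bonds should make the step clearly downhill. It thought that losing the sulfine unit would temper that gain.

Now to the calculation, with one convention for what comes: barriers are counted from the separated molecules; unless something else is named they are given in electronic energy, in the gas phase, at ωB97M-V/def2-TZVP//B3LYP-D3(BJ)/def2-SVP. The calculation finds a barrier of 26.4 kcal/mol in electronic energy above the separated molecules at ωB97M-V/def2-TZVP//B3LYP-D3(BJ)/def2-SVP in the gas phase. Set beside that value, the blind forecast of 19.0 kcal/mol for the barrier in electronic energy above the separated molecules at ωB97M-V/def2-TZVP//B3LYP-D3(BJ)/def2-SVP in the gas phase lies 7.4 kcal/mol under the calculated value.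

That is only the first of your numbers. The next kind of energy brings a barrier of 27.9 kcal/mol in electronic energy with zero-point energy above the separated molecules at ωB97M-V/def2-TZVP//B3LYP-D3(BJ)/def2-SVP in the gas phase. One rung on comes a barrier of 27.1 kcal/mol in enthalpy above the separated molecules at ωB97M-V/def2-TZVP//B3LYP-D3(BJ)/def2-SVP in the gas phase.

The free energy of activation is the free-energy difference between the saddle point and the separated molecules, the quantity that enters a rate constant.

For this step the calculation arrives at a barrier of 41.6 kcal/mol in free energy (harmonic, 1 atm) above the separated molecules at ωB97M-V/def2-TZVP//B3LYP-D3(BJ)/def2-SVP in the gas phase. The other standard state gives a barrier of 39.7 kcal/mol in free energy (harmonic, 1 M) above the separated molecules at ωB97M-V/def2-TZVP//B3LYP-D3(BJ)/def2-SVP in the gas phase. Treating the low modes separately leads to a barrier of 42.3 kcal/mol in free energy (low modes after Grimme, 1 atm) above the separated molecules at ωB97M-V/def2-TZVP//B3LYP-D3(BJ)/def2-SVP in the gas phase. Its counterpart for the other standard state is a barrier of 40.4 kcal/mol in free energy (low modes after Grimme, 1 M) above the separated molecules at ωB97M-V/def2-TZVP//B3LYP-D3(BJ)/def2-SVP in the gas phase.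

Now keep the geometries and vary the method. With the saddle point and the minima on both sides kept as optimised at B3LYP-D3(BJ)/def2-SVP, the barrier in electronic energy above the separated molecules in the gas phase comes to 13.2 kcal/mol at B3LYP-D3(BJ)/def2-SVP, 13.9 kcal/mol at B3LYP-D3(BJ)/6-31G(d), 19.3 kcal/mol at M06-2X/6-311+G(d,p), 22.6 kcal/mol at ωB97X-D/6-311+G(d,p) and 26.4 kcal/mol at ωB97M-V/def2-TZVP.

Each of the other methods can also be read against the one that made the geometries. Set against B3LYP-D3(BJ)/def2-SVP, B3LYP-D3(BJ)/6-31G(d)//B3LYP-D3(BJ)/def2-SVP moves the barrier, counted from the separated molecules, by 0.7 kcal/mol, which counts as about the same, both in electronic energy in the gas phase. Set against B3LYP-D3(BJ)/def2-SVP, M06-2X/6-311+G(d,p)//B3LYP-D3(BJ)/def2-SVP raises the barrier, counted from the separated molecules, by 6.1 kcal/mol, both in electronic energy in the gas phase. Set against B3LYP-D3(BJ)/def2-SVP, ωB97X-D/6-311+G(d,p)//B3LYP-D3(BJ)/def2-SVP raises the barrier, counted from the separated molecules, by 9.4 kcal/mol, both in electronic energy in the gas phase.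

The medium comes last. Going from the gas phase to a conductor-like polarizable continuum model of toluene at B3LYP-D3(BJ)/def2-SVP, in electronic energy, raises the barrier, counted from the separated molecules, by 1.4 kcal/mol, while going from the gas phase to the SMD (solvation model based on density) continuum model of toluene at B3LYP-D3(BJ)/def2-SVP, in electronic energy, raises the barrier, counted from the separated molecules, by 1.6 kcal/mol. For the second solvent, going from the gas phase to a conductor-like polarizable continuum model of acetonitrile at B3LYP-D3(BJ)/def2-SVP, in electronic energy, raises the barrier, counted from the separated molecules, by 2.5 kcal/mol, while going from the gas phase to the SMD (solvation model based on density) continuum model of acetonitrile at B3LYP-D3(BJ)/def2-SVP, in electronic energy, raises the barrier, counted from the separated molecules, by 2.3 kcal/mol.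

And where does the step lead? The path ends with a reaction energy of -24.3 kcal/mol in electronic energy between the minima at the two ends of the path at ωB97M-V/def2-TZVP//B3LYP-D3(BJ)/def2-SVP in the gas phase. The calculation also has a reaction energy of -30.2 kcal/mol in electronic energy between the minima at the two ends of the path at B3LYP-D3(BJ)/def2-SVP in the gas phase. It further finds a reaction energy of -30.0 kcal/mol in electronic energy between the separate, relaxed molecules of the two sides at ωB97M-V/def2-TZVP//B3LYP-D3(BJ)/def2-SVP in the gas phase. The blind forecast of -27.0 kcal/mol for the reaction energy in electronic energy between the separate, relaxed molecules of the two sides at ωB97M-V/def2-TZVP//B3LYP-D3(BJ)/def2-SVP in the gas phase lies 3.0 kcal/mol over the calculated value.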